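A: In `Clc1cccc[c:3]1[CH-:1][O:5][CH2:2][CH:8]=[CH2:7]>>Clc1cccc[c:3]1[C@@H:1]([CH2:7][CH:8]=[CH2:2])[O-:5]` one bond has to be made and one broken: C7-C1 forms and C2-O5 breaks.

B: And the three carbons between those two bonds, C2, C8 and C7?

A: C7-C8 drops to a single bond and C8-C2 rises to a double bond. The chain is held through C2 to O5 on the left, and through C7 to C1 on the right.

B: Where does the formal negative charge stand?

A: On the left it is on C1, the carbon that carries O5 and the chlorine-bearing benzene ring. On the right it is on O5.

A: The step drawn here, read from left to right, is a [2,3]-Wittig rearrangement.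

B: On which geometries are we working?

A: The saddle point and the minima on both sides were optimised at B3LYP-D3(BJ)/def2-SVP in gas phase. Every other level here is a single point on those geometries.

B: Two questions, then. How high is the barrier at that level, and how far does the number differ at the others?

A: Throughout, energies are given in electronic energy at B3LYP-D3(BJ)/def2-SVP in the gas phase and a barrier is counted from the reactant at its lowest located minimum, unless something else is named. Let us take the shifts level by level and leave the barriers themselves for afterwards.

B: Begin with B3LYP/def2-SVP. What does that single point do?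

A: Going from B3LYP-D3(BJ)/def2-SVP to B3LYP/def2-SVP//B3LYP-D3(BJ)/def2-SVP, in electronic energy in the gas phase, raises the barrier, counted from the reactant at its lowest located minimum, by 1.7 kcal/mol.

B: And M06-2X/6-31G(d), on the same geometries?

A: Going from B3LYP-D3(BJ)/def2-SVP to M06-2X/6-31G(d)//B3LYP-D3(BJ)/def2-SVP, in electronic energy in the gas phase, raises the barrier, counted from the reactant at its lowest located minimum, by 5.9 kcal/mol.

B: Now M06-2X/def2-TZVP?

A: Going from B3LYP-D3(BJ)/def2-SVP to M06-2X/def2-TZVP//B3LYP-D3(BJ)/def2-SVP, in electronic energy in the gas phase, raises the barrier, counted from the reactant at its lowest located minimum, by 5.8 kcal/mol.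

B: That leaves PBE0-D3(BJ)/def2-SVP and PBE0-D3(BJ)/def2-TZVP.

A: For the first of them, going from B3LYP-D3(BJ)/def2-SVP to PBE0-D3(BJ)/def2-SVP//B3LYP-D3(BJ)/def2-SVP, in electronic energy in the gas phase, raises the barrier, counted from the reactant at its lowest located minimum, by 2.1 kcal/mol. For the second, going from B3LYP-D3(BJ)/def2-SVP to PBE0-D3(BJ)/def2-TZVP//B3LYP-D3(BJ)/def2-SVP, in electronic energy in the gas phase, raises the barrier, counted from the reactant at its lowest located minimum, by 1.5 kcal/mol.

B: Now the barriers themselves, starting from the level of the geometry and keeping the same order.

A: Level after level on the same structures (the saddle point and the minima on both sides, from B3LYP-D3(BJ)/def2-SVP), the barrier in electronic energy above the reactant at its lowest located minimum in the gas phase reads 6.4 kcal/mol at B3LYP-D3(BJ)/def2-SVP, 8.1 kcal/mol at B3LYP/def2-SVP, 12.3 kcal/mol at M06-2X/6-31G(d), 12.2 kcal/mol at M06-2X/def2-TZVP, 8.5 kcal/mol at PBE0-D3(BJ)/def2-SVP and 7.9 kcal/mol at PBE0-D3(BJ)/def2-TZVP.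

B: What about the reaction energies, between the same minima, in that same order of levels?

A: The step comes with a -18.8 kcal/mol reaction energy in electronic energy between the reactant and the product, each at its lowest located minimum at B3LYP-D3(BJ)/def2-SVP in the gas phase. Beside it stands a -18.2 kcal/mol reaction energy in electronic energy between the reactant and the product, each at its lowest located minimum at B3LYP/def2-SVP//B3LYP-D3(BJ)/def2-SVP in the gas phase.

B: And the next pair of levels?

A: That pair gives a -19.1 kcal/mol reaction energy in electronic energy between the reactant and the product, each at its lowest located minimum at M06-2X/6-31G(d)//B3LYP-D3(BJ)/def2-SVP in the gas phase and a -19.2 kcal/mol reaction energy in electronic energy between the reactant and the product, each at its lowest located minimum at M06-2X/def2-TZVP//B3LYP-D3(BJ)/def2-SVP in the gas phase.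

B: And the last pair?

A: Here the step has a -19.5 kcal/mol reaction energy in electronic energy between the reactant and the product, each at its lowest located minimum at PBE0-D3(BJ)/def2-SVP//B3LYP-D3(BJ)/def2-SVP in the gas phase and a -21.4 kcal/mol reaction energy in electronic energy between the reactant and the product, each at its lowest located minimum at PBE0-D3(BJ)/def2-TZVP//B3LYP-D3(BJ)/def2-SVP in the gas phase.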